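Look at what sits on the carbinol carbon. In `C[C@H](O)c1ccoc1` it carries a methyl group, a hydroxyl group, a hydrogen and a 3-furyl ring; in `C[C@@H](O)c1ncco1` the methyl, hydroxyl and hydrogen stay, and the ring is oxazol-2-yl. Each alcohol meets the same imine, `C=NC`. With labels, the 3-furyl case is drawn as `C[C@@H:3](c1ccoc1)[OH:9].C[N:2]=[CH2:6]>>C[C:3](c1ccoc1)=[O:9].C[NH:2][CH3:6]`. The oxazol-2-yl case is drawn the same way, with the other ring on C3. Two hydrogens move: H3 goes from C3 to C6, and H9 goes from O9 to N2. The ring is the one thing changed, and it stands directly on C3, an atom that gives up H3.

From the structures alone, the forecaster reasoned that H3 would leave C3 as a hydride and that C3 would take on partial positive character. It argued that a ring able to push electron density into C3 should ease this step. The forecaster thought the 3-furyl ring would do that. The forecaster expected the oxazol-2-yl ring to pull density out of C3. It also reasoned that the hydroxyl group of the oxazol-2-yl alcohol could rest against the neighbouring ring nitrogen in the reactant, and that this internal contact would be lost on the way up. The 3-furyl ring would offer no such contact. The forecaster concluded that the 3-furyl member would have the lower barrier, and it guessed a size for the gap.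

What follows is electronic energy at ωB97M-V/def2-TZVP on geometries from B3LYP-D3(BJ)/def2-SVP in the gas phase, with each barrier counted from the separated molecules, wherever nothing else is named. The blind forecast that the 3-furyl member would have the lower barrier holds: the barrier in electronic energy above the separated molecules at ωB97M-V/def2-TZVP//B3LYP-D3(BJ)/def2-SVP in the gas phase for the oxazol-2-yl member, 29.5 kcal/mol, is higher than that for the 3-furyl member, 27.1 kcal/mol. The blind forecast of 3.0 kcal/mol for the gap by which the 3-furyl member would lie below the other, both barriers taken in electronic energy above the separated molecules at ωB97M-V/def2-TZVP//B3LYP-D3(BJ)/def2-SVP in the gas phase, came out 0.6 kcal/mol too large, which counts as a hit. Put the two members on one scale and the barrier in electronic energy above the separated molecules at ωB97M-V/def2-TZVP//B3LYP-D3(BJ)/def2-SVP in the gas phase of the oxazol-2-yl member lies 2.4 kcal/mol above that of the 3-furyl member.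

Now to the transition states themselves. Bond orders are Wiberg bond orders in the IAO basis and charges are IAO charges, at B3LYP-D3(BJ)/def2-SVP. The ring stands on C3, and H3 is the hydrogen leaving that carbon. The bonds to ask about now are H3-C3 and H3-C6. Across the pair, the two members are about the same in the share of its change in bond order that H3-C6 has made, the share of its change in bond order that H3-C3 has made, the charge on H3, the charge on O9, the charge on H9 and the charge on C6, all at the transition state. Member by member, at the transition state of the 3-furyl member, H3-C3 and H3-C6 are about equally far along, and H3-C3 and H3-C6 are about equally far along at the transition state of the oxazol-2-yl member.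

H9 stands on O9, one atom along from the ring carbon. The bonds to ask about here are O9-H9 and H9-N2. For the bond that breaks, the share of its change in bond order that O9-H9 has made at the transition state of the oxazol-2-yl member, 64%, is larger than that at the transition state of the 3-furyl member, 56%. On the nitrogen side, the share of its change in bond order that H9-N2 has made at the transition state of the 3-furyl member, 55%, is smaller than that at the transition state of the oxazol-2-yl member, 64%. Taking the two bonds on H9 against each other, O9-H9 and H9-N2 are about equally far along at the transition state of the 3-furyl member, and O9-H9 and H9-N2 are about equally far along at the transition state of the oxazol-2-yl member. Set against the bonds to H3, H9-N2 is further along than H3-C3 at the transition state of the 3-furyl member, and H9-N2 is further along than H3-C3 at the transition state of the oxazol-2-yl member. N2 receives H9, and the charge on N2 at the transition state of the oxazol-2-yl member, -0.25 e, is more positive than that at the transition state of the 3-furyl member, -0.28 e. Along the path, the transition state is central in both members.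

C3-O9 rises to a double bond in the ketones `CC(=O)c1ccoc1` and `CC(=O)c1ncco1`, and C6-N2 drops to a single bond in `CNC`. Where the step ends, the reaction energy in electronic energy between the separate, relaxed molecules of the two sides at ωB97M-V/def2-TZVP//B3LYP-D3(BJ)/def2-SVP in the gas phase for the oxazol-2-yl member, -8.4 kcal/mol, is higher than that for the 3-furyl member, -13.8 kcal/mol. As a second reading of the barriers, the barrier in electronic energy above the separated molecules at B3LYP-D3(BJ)/def2-SVP in the gas phase for the 3-furyl member, 16.1 kcal/mol, is lower than that for the oxazol-2-yl member, 17.6 kcal/mol.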